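Two unsaturated six-membered lactones, `O=[C:3]1[O:7][CH2:6][CH:8]=[CH:5][C@@H:2]1c1ncco1` and `O=[C:3]1[O:7][CH2:6][CH:8]=[CH:5][C@H:2]1C1CC1`, differ in one group: an oxazol-2-yl group in the one and a cyclopropyl group in the other. That group sits on C2, a reacting atom, which stands in the ring between the carbonyl carbon C3 and the alkene carbon C5. C2-C3 and C6-O7 break, and C3 leaves with O7 as carbon dioxide. C2-C5, C8-C6 and C3-O7 each rise to a double bond, C5-C8 drops to a single bond, and the group ends up on the terminal carbon C2 of a diene.

From the structures one would expect C2 to flatten as it leaves the ring, and a group on it should feel that change directly. The forecaster reasoned that a group able to delocalize density from this carbon would ease the step and would also stabilise the diene. It reasoned that the cyclopropyl group could do this through its bent ring bonds. The oxazol-2-yl ring should do it more strongly through its low-lying pi orbitals, and it should extend conjugation over the whole diene. The forecaster expected the oxazol-2-yl member to have the lower barrier and guessed a size for the gap.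

The level is ωB97M-V/def2-TZVP//B3LYP-D3(BJ)/def2-SVP in the gas phase and the energies are given in electronic energy, unless something else is named; a barrier is counted from the reactant at its lowest located minimum. On the order of the two members, the blind forecast that the oxazol-2-yl member would have the lower barrier holds: the barrier in electronic energy above the reactant at its lowest located minimum at ωB97M-V/def2-TZVP//B3LYP-D3(BJ)/def2-SVP in the gas phase for the oxazol-2-yl member, 41.4 kcal/mol, is lower than that for the cyclopropyl member, 44.3 kcal/mol. The blind forecast of 2.0 kcal/mol for the gap by which the oxazol-2-yl member would lie below the other, both barriers taken in electronic energy above the reactant at its lowest located minimum at ωB97M-V/def2-TZVP//B3LYP-D3(BJ)/def2-SVP in the gas phase, came out 0.9 kcal/mol too small, which counts as a hit. Set member against member, the barrier in electronic energy above the reactant at its lowest located minimum at ωB97M-V/def2-TZVP//B3LYP-D3(BJ)/def2-SVP in the gas phase of the oxazol-2-yl member lies 2.9 kcal/mol below that of the cyclopropyl member.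

The transition states come next. Charges are IAO charges and bond orders are Wiberg bond orders in the IAO basis, at B3LYP-D3(BJ)/def2-SVP. The transition state is central in both members. The group stands on C2. The bonds to ask about are C2-C3 and C6-O7. At the transition state of the oxazol-2-yl member, C2-C3 is less advanced than C6-O7; at the transition state of the cyclopropyl member, C6-O7 is further along than C2-C3. On the atom that bears the group, the charge on C2 at the transition state of the oxazol-2-yl member, -0.21 e, is more negative than that at the transition state of the cyclopropyl member, -0.16 e. For the remaining measures, the two members are about the same in the mean share of their change in bond order that the two breaking bonds have made, the charge on C6, the charge on O7, the charge on C3 and the synchronicity, all at the transition state.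

The step ends with carbon dioxide and the diene apart, and for these two sides the reaction energy in electronic energy between the separate, relaxed molecules of the two sides at ωB97M-V/def2-TZVP//B3LYP-D3(BJ)/def2-SVP in the gas phase for the cyclopropyl member, -1.9 kcal/mol, is higher than that for the oxazol-2-yl member, -5.3 kcal/mol. A second pair of barriers comes from the method that optimised the structures: the barrier in electronic energy above the reactant at its lowest located minimum at B3LYP-D3(BJ)/def2-SVP in the gas phase for the cyclopropyl member, 38.8 kcal/mol, is higher than that for the oxazol-2-yl member, 35.3 kcal/mol.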